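Bonds to make in `Fc1c(F)c(F)c([N:6]=[N+:7]=[N-:5])c(F)c1F.CN(C)[C:3]#[N:2]>>CN(C)[c:3]1[n:6](-c2c(F)c(F)c(F)c(F)c2F)[n:7][n:5][n:2]1`: N6-C3 and N5-N2, two new bonds, and the drawing breaks none outright. N6 is the azide nitrogen that carries the pentafluorophenyl ring, and N5 is the terminal nitrogen of the same azide. N7 stands between them and has the formal positive charge in the drawing, while N5 has the formal negative one. On the other partner, C3 is the cyano carbon and carries the dimethylamino group, and N2 is the cyano nitrogen. So N6 ends up bonded to C3, N5 ends up bonded to N2, and the ring that closes holds C3, N6, N7, N5 and N2, five atoms in the drawn product, with the aryl ring on N6 and the dimethylamino group on C3.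

The step drawn here, read from left to right, is a 1,3-dipolar cycloaddition of an organic azide to a cyano group.

At the saddle point the reacting atoms form a ring of five atoms. That saddle point and the minima on both sides were optimised at B3LYP-D3(BJ)/def2-SVP in gas phase, and every other level here is a single point on those geometries. Two things are open. How high is this saddle point above the separated molecules? And how far does that number differ from one level to another? For the energies, the level is B3LYP-D3(BJ)/def2-SVP in the gas phase, the energies are given in electronic energy and a barrier is counted from the separated molecules, unless something else is named.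

Shifts come first, taking the basis sets one after another and then the swap of functional. One basis set swap: with B3LYP-D3(BJ)/def2-SVP as the reference, B3LYP-D3(BJ)/6-31G(d)//B3LYP-D3(BJ)/def2-SVP gives a barrier, counted from the separated molecules, that is 1.9 kcal/mol lower, in electronic energy in the gas phase. The other basis set swap: with B3LYP-D3(BJ)/def2-SVP as the reference, B3LYP-D3(BJ)/def2-TZVP//B3LYP-D3(BJ)/def2-SVP gives a barrier, counted from the separated molecules, that is 4.4 kcal/mol higher, in electronic energy in the gas phase. Then the swap of functional, basis set held: with B3LYP-D3(BJ)/def2-SVP as the reference, PBE0-D3(BJ)/def2-SVP//B3LYP-D3(BJ)/def2-SVP moves the barrier, counted from the separated molecules, by no more than 0.3 kcal/mol, in electronic energy in the gas phase: the two values count as about the same.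

Now the barriers themselves, in the same order. The reference is a barrier of 19.3 kcal/mol at B3LYP-D3(BJ)/def2-SVP in the gas phase, in electronic energy, above the separated molecules. Next in the notes comes a barrier of 17.4 kcal/mol at B3LYP-D3(BJ)/6-31G(d)//B3LYP-D3(BJ)/def2-SVP in the gas phase, in electronic energy, above the separated molecules. The second basis set swap brings a barrier of 23.7 kcal/mol at B3LYP-D3(BJ)/def2-TZVP//B3LYP-D3(BJ)/def2-SVP in the gas phase, in electronic energy, above the separated molecules. For the swap of functional the calculation has a barrier of 19.0 kcal/mol at PBE0-D3(BJ)/def2-SVP//B3LYP-D3(BJ)/def2-SVP in the gas phase, in electronic energy, above the separated molecules.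

What about the other end of the path: how does the energy of the product compare with the separated reactants, level by level? The reference has a reaction energy of -30.6 kcal/mol at B3LYP-D3(BJ)/def2-SVP in the gas phase, in electronic energy, between the separate, relaxed molecules of the two sides. With the first basis set swap the figure is a reaction energy of -31.3 kcal/mol at B3LYP-D3(BJ)/6-31G(d)//B3LYP-D3(BJ)/def2-SVP in the gas phase, in electronic energy, between the separate, relaxed molecules of the two sides. With the second I note a reaction energy of -23.2 kcal/mol at B3LYP-D3(BJ)/def2-TZVP//B3LYP-D3(BJ)/def2-SVP in the gas phase, in electronic energy, between the separate, relaxed molecules of the two sides. The swap of functional brings a reaction energy of -39.5 kcal/mol at PBE0-D3(BJ)/def2-SVP//B3LYP-D3(BJ)/def2-SVP in the gas phase, in electronic energy, between the separate, relaxed molecules of the two sides.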